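`Br/[CH:1]=[CH:3]/[CH:8]=[CH2:5].c1cncc(C[CH:7]=[O:4])c1`

Question: what does a bromine on the diene terminus C1 do to the barrier of a cycloaddition between a diene and an aldehyde, compared with a hydrogen in that place?

Start from the two reactions as drawn. The bromo member is `Br/[CH:1]=[CH:3]/[CH:8]=[CH2:5].c1cncc(C[CH:7]=[O:4])c1>>Br[C@H:1]1[CH:3]=[CH:8][CH2:5][O:4][C@H:7]1Cc1cccnc1`, and the hydrogen member is `[CH2:1]=[CH:3][CH:8]=[CH2:5].c1cncc(C[CH:7]=[O:4])c1>>c1cncc(C[C@@H:7]2[CH2:1][CH:3]=[CH:8][CH2:5][O:4]2)c1`. In the diene `Br/[CH:1]=[CH:3]/[CH:8]=[CH2:5]` the bromine sits on C1, which in the diene `[CH2:1]=[CH:3][CH:8]=[CH2:5]` is a plain methylene end. The other terminus, C5, is a methylene end in both dienes. The aldehyde `c1cncc(C[CH:7]=[O:4])c1` is the partner in both reactions: its carbonyl carbon C7 carries one hydrogen and a methylene group that links it to a pyridine ring, and O4 is the carbonyl oxygen. Two bonds form, C1-C7 and C5-O4, and they close a ring of six atoms. In the same step C7-O4 drops to a single bond, C1-C3 and C8-C5 drop to single bonds, and C3-C8 rises to a double bond. The one change stands directly on C1, an atom that gains a bond.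

The forecaster reasoned that the bromine would pull electron density out of C1 by induction. That should leave C1 a poorer nucleophilic partner for the electrophilic C7, and it should raise the barrier. The weak donation from the lone pairs of bromine was thought to offset this only in part. The size of the bromine should add a further penalty as the two molecules draw together. The forecaster judged that small contact effects would recover only some of that. The forecaster concluded that the hydrogen member would have the lower barrier, and it guessed by how much the other would lie above.

What follows is electronic energy at ωB97M-V/def2-TZVP on geometries from B3LYP-D3(BJ)/def2-SVP in the gas phase, with each barrier counted from the separated molecules, wherever nothing else is named. On the order of the two barriers, the blind forecast that the hydrogen member would have the lower barrier does not hold: the barrier in electronic energy above the separated molecules at ωB97M-V/def2-TZVP//B3LYP-D3(BJ)/def2-SVP in the gas phase for the bromo member, 22.7 kcal/mol, is lower than that for the hydrogen member, 24.1 kcal/mol. The blind forecast of 1.5 kcal/mol for the gap by which the hydrogen member would lie below the other, both barriers taken in electronic energy above the separated molecules at ωB97M-V/def2-TZVP//B3LYP-D3(BJ)/def2-SVP in the gas phase, came out 2.9 kcal/mol too large. As one difference between the members, the barrier in electronic energy above the separated molecules at ωB97M-V/def2-TZVP//B3LYP-D3(BJ)/def2-SVP in the gas phase of the bromo member lies 1.4 kcal/mol below that of the hydrogen member.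

The transition states come next. In both members the reacting atoms form a ring of six atoms, and the shape is endo. Bond orders are Wiberg bond orders in the IAO basis and charges are IAO charges, at B3LYP-D3(BJ)/def2-SVP. The question to ask of each transition state is what charge sits on C1, the carbon that carries the change. At that atom, the charge on C1 at the transition state of the bromo member, -0.22 e, is more positive than that at the transition state of the hydrogen member, -0.29 e. Next the two forming bonds and the other reacting atoms, C5, C7 and O4, are set side by side. The two members are about the same in the mean share of their change in bond order that the two forming bonds have made, the charge on C5, the charge on C7, the charge on O4 and the synchronicity, all at the transition state. For the position on the path, the transition state is central in both members.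

The step ends in the ring products, `Br[C@H]1C=CCO[C@H]1Cc1cccnc1` for the bromo member and `C1=CC[C@@H](Cc2cccnc2)OC1` for the hydrogen member. For these end points, the reaction energy in electronic energy between the separate, relaxed molecules of the two sides at ωB97M-V/def2-TZVP//B3LYP-D3(BJ)/def2-SVP in the gas phase for the bromo member, -30.5 kcal/mol, is lower than that for the hydrogen member, -29.0 kcal/mol. Turning back to the barriers, the barrier in electronic energy above the separated molecules at B3LYP-D3(BJ)/def2-SVP in the gas phase for the hydrogen member, 18.6 kcal/mol, is higher than that for the bromo member, 16.1 kcal/mol.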